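What do the drawn structures show? In `CO[C:7]1=[CH:2]C[CH:6]=[CH:8]1` a methoxy group sits on C7, an inner carbon of the four-carbon chain C2, C7, C8, C6, and a methylene group ties C2 to C6 in a five-membered ring. In `O=C[C:5](Cl)=[CH2:4]` the carbon C5 carries a chlorine atom and an aldehyde group, and C4 is a bare methylene end. C2-C4 forms and C6-C5 forms, giving `COC1=C[C@H]2C[C@@H]1C[C@@]2(Cl)C=O`. The reacting atoms make a ring of six atoms at the transition state, which is endo and has the aldehyde carbonyl group s-cis to the C4-C5 double bond.

How high should the climb be? The forecaster reasoned that the ring locks the chain in the shape needed for addition, so that no price would be paid for reaching it. It reasoned that the methoxy group would push up the filled frontier orbital of the ring partner, while the aldehyde group and the chlorine atom would pull down the empty one of the other partner. From this it expected a low barrier, below that of the unsubstituted pair. The forecaster thought that trading two pi bonds for two sigma bonds should release much energy, and it expected the rigid bicyclic frame and some lost conjugation to trim that release slightly.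

Before any number, what convention applies? Throughout, energies are given in electronic energy at ωB97M-V/def2-TZVP//B3LYP-D3(BJ)/def2-SVP in the gas phase, unless something else is named, and a barrier is counted from the separated molecules. The saddle point then stands at a 6.3 kcal/mol barrier in electronic energy above the separated molecules at ωB97M-V/def2-TZVP//B3LYP-D3(BJ)/def2-SVP in the gas phase. On the height: the blind forecast of 9.5 kcal/mol for the barrier in electronic energy above the separated molecules at ωB97M-V/def2-TZVP//B3LYP-D3(BJ)/def2-SVP in the gas phase lies 3.2 kcal/mol over the calculated value. The product side shows a reaction energy in electronic energy between the separate, relaxed molecules of the two sides at ωB97M-V/def2-TZVP//B3LYP-D3(BJ)/def2-SVP in the gas phase that comes to -34.0 kcal/mol. The blind forecast of -38.0 kcal/mol for the reaction energy in electronic energy between the separate, relaxed molecules of the two sides at ωB97M-V/def2-TZVP//B3LYP-D3(BJ)/def2-SVP in the gas phase lies 4.0 kcal/mol under the calculated value.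

Which kind of energy is meant? With vibrations counted, going from electronic energy to electronic energy with zero-point energy at B3LYP-D3(BJ)/def2-SVP in the gas phase raises the barrier, counted from the separated molecules, by 2.0 kcal/mol. Next, going from electronic energy to enthalpy at B3LYP-D3(BJ)/def2-SVP in the gas phase raises the barrier, counted from the separated molecules, by 1.4 kcal/mol. The free energy comes as a 21.9 kcal/mol barrier in free energy (harmonic, 1 atm) above the separated molecules at ωB97M-V/def2-TZVP//B3LYP-D3(BJ)/def2-SVP in the gas phase. The standard state of a free energy for dissolved species is a fixed concentration of one mole per litre in place of a fixed gas pressure. With both changes made, the same saddle point carries a 20.3 kcal/mol barrier in free energy (low modes after Grimme, 1 M) above the separated molecules at ωB97M-V/def2-TZVP//B3LYP-D3(BJ)/def2-SVP in the gas phase.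

What do other levels give on the same geometries? Side by side, on the geometries optimised at B3LYP-D3(BJ)/def2-SVP, the saddle point's and those of the minima on both sides, the barrier in electronic energy above the separated molecules in the gas phase comes to -2.1 kcal/mol at B3LYP-D3(BJ)/def2-SVP, 8.4 kcal/mol at B3LYP/6-31G(d), -2.1 kcal/mol at B3LYP-D3(BJ)/6-31G(d), 2.7 kcal/mol at ωB97X-D/def2-SVP and 6.3 kcal/mol at ωB97M-V/def2-TZVP. Against the geometry's own level, going from B3LYP-D3(BJ)/def2-SVP to B3LYP/6-31G(d)//B3LYP-D3(BJ)/def2-SVP, in electronic energy in the gas phase, raises the barrier, counted from the separated molecules, by 10.6 kcal/mol. Likewise, going from B3LYP-D3(BJ)/def2-SVP to ωB97X-D/def2-SVP//B3LYP-D3(BJ)/def2-SVP, in electronic energy in the gas phase, raises the barrier, counted from the separated molecules, by 4.9 kcal/mol.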